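The pyridine `Brc1ccc[n:6]c1` has a bare ring nitrogen, N6, with a ring carbon bearing hydrogen on each side of it, and the bromine stands on the ring carbon next but one to N6. The peracid `[O:3]=[C:1]([O:8][OH:7])C1CC1` has a three-membered carbon ring on its carbonyl carbon C1. C1 also holds the carbonyl oxygen O3 and the oxygen O8, and O8 is joined to O7, which carries the hydrogen H7. With labels, the step is drawn as `Brc1ccc[n:6]c1.C1CC1[C:1](=[O:3])[O:8][OH:7]>>Brc1ccc[n+:6]([O-:7])c1.C1CC1[C:1]([OH:3])=[O:8]`. The step drawn here, read from left to right, is an oxidation of a pyridine at nitrogen to its N-oxide by a peracid. Reading the two sides, N6-O7 forms and O7-O8 breaks, so O7 passes from the peracid to the ring nitrogen. O7-H7 breaks and H7-O3 forms, so the hydrogen ends up on the old carbonyl oxygen. C1-O3 drops to a single bond and O8-C1 rises to a double bond.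

Anyone planning this oxidation has three questions. How high is the barrier, how much energy does the step release, and how far do those two numbers differ from one level to the next? The saddle point and the minima on both sides were optimised at B3LYP-D3(BJ)/def2-SVP, and every other level here is a single point on those geometries. The setting, unless another is named: electronic energy, B3LYP-D3(BJ)/def2-SVP, the gas phase, with a barrier measured from the separated molecules.

The starting figure for the oxidation is a barrier of 14.1 kcal/mol in electronic energy above the separated molecules at B3LYP-D3(BJ)/def2-SVP in the gas phase. The step as a whole comes to a -24.5 kcal/mol reaction energy in electronic energy between the separate, relaxed molecules of the two sides at B3LYP-D3(BJ)/def2-SVP in the gas phase.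

Now the basis set alone changes, and the calculation has a barrier of 14.6 kcal/mol in electronic energy above the separated molecules at B3LYP-D3(BJ)/6-31G(d)//B3LYP-D3(BJ)/def2-SVP in the gas phase. For the whole step, this level has a -21.1 kcal/mol reaction energy in electronic energy between the separate, relaxed molecules of the two sides at B3LYP-D3(BJ)/6-31G(d)//B3LYP-D3(BJ)/def2-SVP in the gas phase. Set against B3LYP-D3(BJ)/def2-SVP, B3LYP-D3(BJ)/6-31G(d)//B3LYP-D3(BJ)/def2-SVP moves the barrier, counted from the separated molecules, by 0.5 kcal/mol: the two values count as about the same; both barriers are in electronic energy in the gas phase.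

Next is a different functional on the original basis set, which brings a barrier of 17.5 kcal/mol in electronic energy above the separated molecules at PBE0-D3(BJ)/def2-SVP//B3LYP-D3(BJ)/def2-SVP in the gas phase. The whole step stands at a -26.4 kcal/mol reaction energy in electronic energy between the separate, relaxed molecules of the two sides at PBE0-D3(BJ)/def2-SVP//B3LYP-D3(BJ)/def2-SVP in the gas phase. Set against B3LYP-D3(BJ)/def2-SVP, PBE0-D3(BJ)/def2-SVP//B3LYP-D3(BJ)/def2-SVP raises the barrier, counted from the separated molecules, by 3.4 kcal/mol; both barriers are in electronic energy in the gas phase.

A third functional enters, again on the original basis set, with a barrier of 22.5 kcal/mol in electronic energy above the separated molecules at ωB97X-D/def2-SVP//B3LYP-D3(BJ)/def2-SVP in the gas phase. Its figure for the whole step is a -24.7 kcal/mol reaction energy in electronic energy between the separate, relaxed molecules of the two sides at ωB97X-D/def2-SVP//B3LYP-D3(BJ)/def2-SVP in the gas phase. Set against B3LYP-D3(BJ)/def2-SVP, ωB97X-D/def2-SVP//B3LYP-D3(BJ)/def2-SVP raises the barrier, counted from the separated molecules, by 8.4 kcal/mol; both barriers are in electronic energy in the gas phase.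

Keeping that functional and changing the basis set brings a barrier of 24.5 kcal/mol in electronic energy above the separated molecules at ωB97X-D/def2-TZVP//B3LYP-D3(BJ)/def2-SVP in the gas phase. The whole step then stands at a -23.7 kcal/mol reaction energy in electronic energy between the separate, relaxed molecules of the two sides at ωB97X-D/def2-TZVP//B3LYP-D3(BJ)/def2-SVP in the gas phase. Set against B3LYP-D3(BJ)/def2-SVP, ωB97X-D/def2-TZVP//B3LYP-D3(BJ)/def2-SVP raises the barrier, counted from the separated molecules, by 10.4 kcal/mol; both barriers are in electronic energy in the gas phase.

The final level pairs a fourth functional with that same basis set, and the calculation has a barrier of 28.3 kcal/mol in electronic energy above the separated molecules at M06-2X/def2-TZVP//B3LYP-D3(BJ)/def2-SVP in the gas phase. For the whole step, it has a -22.3 kcal/mol reaction energy in electronic energy between the separate, relaxed molecules of the two sides at M06-2X/def2-TZVP//B3LYP-D3(BJ)/def2-SVP in the gas phase. Set against B3LYP-D3(BJ)/def2-SVP, M06-2X/def2-TZVP//B3LYP-D3(BJ)/def2-SVP raises the barrier, counted from the separated molecules, by 14.2 kcal/mol; both barriers are in electronic energy in the gas phase.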